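Question: for the ring-forming reaction `Br[C:4]([CH:6]=[CH2:2])=[CH2:9].O=C1OCC[C:3]1=[CH2:7]>>O=C1OCC[C@:3]12[CH2:2][CH:6]=[C:4](Br)[CH2:9][CH2:7]2`, how high is the barrier, how long are the two new bonds at the saddle point, and where on the path does that saddle point lie?

The forecaster could see the two drawn molecules, the product, the list of bonds that change, and the level and medium that were asked for. It could see no energy, no length and no bond order of the calculation. The drawing itself says this much. Partner A is `[CH2:2]=[CH:6][C:4](=[CH2:9])Br`, which bears C2, C4, C6 and C9, and partner B is `[CH2:7]=[C:3]1CCOC1=O`, which bears C3 and C7. Partner A carries bromine on C4, and its four labelled carbons run in a chain from C2 over C6 and C4 to C9. Partner B is a lactone ring of five atoms whose carbon C3, next to the carbonyl group, bears the methylene end C7 outside the ring. Two bonds form, C2-C3 and C9-C7, and they close a ring of six carbons in which C3 is shared with the lactone. In the drawn product C6-C4 rises to a double bond, while C2-C6 drops to a single bond, as do the other two double bonds.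

From these structures the forecaster reasoned as follows. It thought that the carbonyl group beside C3 would make the double bond of the lactone a good taker of electrons. The forecaster judged bromine to push some electron density into the chain, so that C9 should be the end that attacks. It reasoned that C7 should be the end that is attacked, since C7 stands away from the carbonyl group. The forecaster concluded that the two new bonds would not advance evenly. C9-C7 was expected to be the shorter contact at the saddle point. C2-C3 was expected to remain the longer one, since the forecaster thought that building a carbon with four carbon neighbours would hold it back. Both contacts should still be long beside finished single bonds, and the forecaster inferred that the saddle point would come early. For the barrier it reasoned that the help from the carbonyl group and from bromine would be offset in part by the cost of making the fully substituted carbon and of the endo approach.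

Now the calculation, beginning with geometry. The reacting atoms form a ring of six atoms at the transition state, in the endo arrangement. The optimised saddle point has C2-C3 measuring 2.54 Å at the transition state. On this contact, the forecast of 2.50 Å for C2-C3 came out 0.04 Å too short, which counts as a hit. The other contact appears as C9-C7 measuring 2.08 Å. The forecast of 2.12 Å for C9-C7 came out 0.04 Å too long, which counts as a hit. For scale, the finished ring shows C2-C3 measuring 1.57 Å at the product end of the path and C9-C7 measuring 1.54 Å.

How far have the bonds changed? A word on terms: by bond order is meant the Wiberg bond order in the IAO basis, by charge the IAO charge, at B3LYP-D3(BJ)/def2-SVP. In these terms C2-C3 stands at 24% of its change in bond order at the transition state, and C9-C7 stands at 45% of its change in bond order. Over both, the two forming bonds have made 34% of their change in bond order on average. Among the bonds that were there from the start, the calculation shows a bond order of 1.46 for C3-C7 and a bond order of 1.32 for C6-C4. Regarding the place of the saddle point on the path, the blind forecast that the transition state would be early holds: the saddle point is early.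

What remains is the energy, and its convention comes with it: the level is ωB97M-V/def2-TZVP//B3LYP-D3(BJ)/def2-SVP in the gas phase and the energies are given in electronic energy, unless something else is named; a barrier is counted from the separated molecules. Taking the saddle point apart into its two bent molecules, the analysis finds that the electronic distortion energy of partner B at B3LYP-D3(BJ)/def2-SVP in the gas phase, 9.7 kcal/mol, is smaller than that of partner A, 17.4 kcal/mol. Against these costs stands an electronic interaction energy of -16.3 kcal/mol between the two distorted partners at the transition state at B3LYP-D3(BJ)/def2-SVP in the gas phase. The geometry level by itself yields a barrier in electronic energy above the separated molecules at B3LYP-D3(BJ)/def2-SVP in the gas phase that comes to 10.7 kcal/mol. The whole reaction ends with a reaction energy of -49.5 kcal/mol in electronic energy between the separate, relaxed molecules of the two sides at ωB97M-V/def2-TZVP//B3LYP-D3(BJ)/def2-SVP in the gas phase. The answer to the first part of the question is a barrier in electronic energy above the separated molecules at ωB97M-V/def2-TZVP//B3LYP-D3(BJ)/def2-SVP in the gas phase that comes to 18.0 kcal/mol. As to that height, the blind forecast of 17.0 kcal/mol for the barrier in electronic energy above the separated molecules at ωB97M-V/def2-TZVP//B3LYP-D3(BJ)/def2-SVP in the gas phase came out 1.0 kcal/mol too low, which counts as a hit.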